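The reactant `CCC1=COC1(C)C` contains a four-membered ring of three carbons and one oxygen. The labelled drawing of the reaction is `CC[C:3]1=[CH:7][O:9][C:8]1(C)C>>CC[C:3]([CH:7]=[O:9])=[C:8](C)C`. In it, C8 carries two methyl groups and stands between O9 and C3. C3 carries an ethyl group, and C7 carries one hydrogen and stands between C3 and O9.

As drawn, from left to right, this step is a four-electron ring opening of a 2H-oxete.

Which bonds change as drawn? O9-C8 breaks, and the ring is gone. O9-C7 rises to a double bond, which makes C7 and O9 an aldehyde group. C3-C8 rises to a double bond, and C7-C3 drops to a single bond.

That settles the drawing and leaves the energy open. How high is the barrier of this step? And how many numbers can carry that name, for one and the same saddle point?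

Throughout, the level is ωB97M-V/def2-TZVP//B3LYP-D3(BJ)/def2-SVP in the gas phase and the energies are given in electronic energy, unless something else is named; a barrier is counted from the reactant at its lowest located minimum. In the calculation the step has a barrier of 29.6 kcal/mol in electronic energy above the reactant at its lowest located minimum at ωB97M-V/def2-TZVP//B3LYP-D3(BJ)/def2-SVP in the gas phase.

What happens to this number when the kind of energy is changed? The vibrations come in through the zero-point energy, and the step then has a barrier of 27.7 kcal/mol in electronic energy with zero-point energy above the reactant at its lowest located minimum at ωB97M-V/def2-TZVP//B3LYP-D3(BJ)/def2-SVP in the gas phase. Enthalpy brings a barrier of 27.8 kcal/mol in enthalpy above the reactant at its lowest located minimum at ωB97M-V/def2-TZVP//B3LYP-D3(BJ)/def2-SVP in the gas phase.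

The free energy of activation is the difference in Gibbs free energy between the saddle point and the starting minimum, the quantity that enters the rate constant of transition state theory. The harmonic treatment gives a barrier of 27.3 kcal/mol in free energy (harmonic, 1 atm) above the reactant at its lowest located minimum at ωB97M-V/def2-TZVP//B3LYP-D3(BJ)/def2-SVP in the gas phase. Seen as a shift, going from electronic energy to free energy (harmonic, 1 atm) at B3LYP-D3(BJ)/def2-SVP in the gas phase lowers the barrier, counted from the reactant at its lowest located minimum, by 2.3 kcal/mol. The treatment of the low modes is the next choice, and it gives a barrier of 27.4 kcal/mol in free energy (low modes after Grimme, 1 atm) above the reactant at its lowest located minimum at ωB97M-V/def2-TZVP//B3LYP-D3(BJ)/def2-SVP in the gas phase. The standard state is the final choice, and here the calculation has a barrier of 27.3 kcal/mol in free energy (harmonic, 1 M) above the reactant at its lowest located minimum at ωB97M-V/def2-TZVP//B3LYP-D3(BJ)/def2-SVP in the gas phase beside a barrier of 27.4 kcal/mol in free energy (low modes after Grimme, 1 M) above the reactant at its lowest located minimum at ωB97M-V/def2-TZVP//B3LYP-D3(BJ)/def2-SVP in the gas phase.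

What remains is the level of theory. What do other levels give on the same geometries?

With the saddle point and the minima on both sides kept as optimised at B3LYP-D3(BJ)/def2-SVP, the barrier in electronic energy above the reactant at its lowest located minimum in the gas phase comes to 26.1 kcal/mol at B3LYP-D3(BJ)/def2-SVP, 33.5 kcal/mol at M06-2X/6-31G(d), 29.9 kcal/mol at PBE0-D3(BJ)/def2-SVP and 29.6 kcal/mol at ωB97M-V/def2-TZVP. Set against B3LYP-D3(BJ)/def2-SVP, M06-2X/6-31G(d)//B3LYP-D3(BJ)/def2-SVP raises the barrier, counted from the reactant at its lowest located minimum, by 7.4 kcal/mol, both in electronic energy in the gas phase. Set against B3LYP-D3(BJ)/def2-SVP, PBE0-D3(BJ)/def2-SVP//B3LYP-D3(BJ)/def2-SVP raises the barrier, counted from the reactant at its lowest located minimum, by 3.8 kcal/mol, both in electronic energy in the gas phase.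

Where does the step lead? The path ends at the aldehyde `CCC(C=O)=C(C)C`. The path also has a reaction energy in electronic energy between the minima at the two ends of the path at B3LYP-D3(BJ)/def2-SVP in the gas phase that comes to -22.7 kcal/mol. The step has a reaction energy in electronic energy between the minima at the two ends of the path at ωB97M-V/def2-TZVP//B3LYP-D3(BJ)/def2-SVP in the gas phase that comes to -18.1 kcal/mol.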